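For the step `c1cc([C:2]2=[CH:5][C@@H:4]([SiH3:1])[CH:6]=[CH:3]2)ccn1>>c1cc([C:2]2=[CH:3][C@H:6]([SiH3:1])[CH:4]=[CH:5]2)ccn1`, how far along its path does the saddle point lie, and where does that stand among the steps of its class?

One bond has to be made, Si1-C6, and one has to be broken, Si1-C4. As drawn, from left to right, this step is a [1,5]-sigmatropic shift of a silyl group around a cyclopentadiene ring.

The reactant has a ring of five carbons, C2, C3, C4, C5 and C6, and it bears two substituents: a silyl group and a pyridine ring. Si1 is the silicon of the silyl group and carries three hydrogens. In the reactant Si1 is bonded to C4, the one saturated carbon of the ring, and C4 also carries one hydrogen. The ring neighbours of C4 are C5 and C6. The two double bonds as drawn are C2-C5 and C6-C3.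

C2 carries the pyridine ring, joined through the carbon opposite the pyridine nitrogen, and it has no hydrogen. C3, C5 and C6 each carry one hydrogen. C2 stands two bonds from C4 by way of C5, and two bonds from C6 by way of C3. The reacting atoms Si1, C4 and C6 therefore have no substituent of the ring directly on them beyond hydrogen and the silyl group.

The silyl group passes from C4 to its ring neighbour C6. In the product Si1 is bonded to C6, which is then the saturated carbon and keeps its one hydrogen. C4 keeps its hydrogen as well and becomes a doubly bonded ring carbon. Four ring bonds change to make this possible: C4-C5 rises to a double bond, C3-C2 rises to a double bond, C6-C3 drops to a single bond and C2-C5 drops to a single bond. No bond of the pyridine ring stands among those that change, and the pyridine ring stays on C2.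

Without the labels, the two ends are `[SiH3][C@H]1C=CC(c2ccncc2)=C1` and `[SiH3][C@@H]1C=CC(c2ccncc2)=C1`. Both have the same connectivity, with the pyridine ring two bonds from the silyl-bearing carbon. The stereo mark at that carbon is all that differs, so the product as drawn is the mirror image of the reactant.

How far a bond has come means the share that it has made of its change in Wiberg bond order between the path's two ends; energies are electronic, at B3LYP-D3(BJ)/def2-SVP, in the gas phase, counted from the minimum at the reactant end of the path. The step has a barrier of 14.2 kcal/mol and a reaction energy of +0.1 kcal/mol. The saddle point has Si1-C6 at 2.16 Å (bond order 0.42) and Si1-C4 at 2.16 Å (bond order 0.42). At the saddle point the two forming and breaking bonds have come 50% of their way on the mean; its class, 152 steps computed alike, has a median of 51%, with eight of ten from 49% to 54%: this step lies at the lower edge of that span. Halved at the median of their reaction energies, +1.4 kcal/mol, these steps show a median of 50% at the saddle points of the half with the lower reaction energies and of 52% in the other half: in this class the bonds have come less far at the saddle points of the steps with the lower reaction energies; this step is of the half with the lower reaction energies. Taken class by class, 87 classes computed alike: the classes' saddle points lie at a median of 27% in the third with the most downhill median reaction energies (-107.9 kcal/mol to -31.5 kcal/mol), 39% in the middle third, 51% in the third at the uphill end (-9.5 kcal/mol to +39.7 kcal/mol); this step's class, at +1.4 kcal/mol, belongs to the last third; for related steps textbooks know this direction, the more downhill the earlier the saddle point, as the Hammond postulate.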